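Look at what the forecaster had on its desk: the structures, the bonds that change, the level, the medium and the question asked. It had no number of the calculation, so it had no barrier, no length and no charge. You start from the same place, so read the drawing with care:

`C/[C:5]([N:8]=[N+:2]=[N-:3])=[N:7]\c1ccc(-c2cccc(Cl)c2)cc1>>C[c:5]1[n:8][n:2][n:3][n:7]1-c1ccc(-c2cccc(Cl)c2)cc1`

The step drawn here, read from left to right, is an azide-tetrazole ring closure.

What can you read off the structures alone? On the left, C5 carries a methyl group, a double bond to N7 and a single bond to N8. N8 begins the azide chain, which runs on through N2 to N3, with a formal positive charge on N2 and a formal negative charge on N3. N7 carries a biphenyl group with a chlorine on its outer ring. On the right, the product has a five-membered ring. Both substituents stay where they were, the methyl group on C5 and the biphenyl group on N7. Only one new bond appears, N7-N3, and no bond breaks. With the new ring in its Kekulé form, three bonds, C5-N8, N7-C5 and N8-N2, change their order.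

What would you make of that with no computer at hand? The forecaster reasoned that the lone pair on N7 would act as the nucleophilic partner and N3 as the electrophilic end. The forecaster thought that this lone pair would already point at the azide chain, with no conformational penalty in the step itself. The forecaster argued that the aryl group should draw some lone-pair density out of N7 and raise the barrier a little. The methyl group on C5 was thought to have little effect. The forecaster judged that the main cost would be bending the near-linear azide. The forecaster inferred a figure for the barrier from these costs. The forecaster pictured the new bond as still long at the transition state, somewhere between the open-chain separation and the final ring bond. The forecaster judged the transition state to be central, since it expected the azide to be appreciably bent by then.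

Now turn to the calculation, and begin with the shape of the path. The path has a single stage, and the saddle point carries a single imaginary frequency of 261i cm-1.

How high is the climb? For all the energies from here on, energies are given in free energy (low modes after Grimme, 1 atm) at ωB97M-V/def2-TZVP//B3LYP-D3(BJ)/def2-SVP in the gas phase, unless something else is named, and a barrier is counted from the minimum at the reactant end of the path. On the geometries optimised at B3LYP-D3(BJ)/def2-SVP, the saddle point's and those of the minima on both sides, the barrier in free energy (low modes after Grimme, 1 atm) above the minimum at the reactant end of the path in the gas phase comes to 14.2 kcal/mol at B3LYP-D3(BJ)/def2-SVP, 14.6 kcal/mol at B3LYP-D3(BJ)/def2-TZVP, 14.8 kcal/mol at PBE0-D3(BJ)/def2-TZVP, 16.4 kcal/mol at ωB97X-D/def2-TZVP and 15.0 kcal/mol at ωB97M-V/def2-TZVP. The blind forecast of 17.0 kcal/mol for the barrier in free energy (low modes after Grimme, 1 atm) above the minimum at the reactant end of the path at ωB97M-V/def2-TZVP//B3LYP-D3(BJ)/def2-SVP in the gas phase lies 2.0 kcal/mol over the calculated value and counts as a hit.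

What if a continuum surrounds the molecule? Going from the gas phase to the SMD (solvation model based on density) continuum model of acetonitrile at B3LYP-D3(BJ)/def2-SVP, in electronic energy, lowers the barrier, counted from the minimum at the reactant end of the path, by 1.3 kcal/mol. For the other medium, going from the gas phase to the SMD (solvation model based on density) continuum model of toluene at B3LYP-D3(BJ)/def2-SVP, in electronic energy, moves the barrier, counted from the minimum at the reactant end of the path, by 1.0 kcal/mol, which counts as about the same.

And the step as a whole, from one minimum to the other? It comes out with a -15.5 kcal/mol reaction energy in free energy (low modes after Grimme, 1 atm) between the minima at the two ends of the path at ωB97M-V/def2-TZVP//B3LYP-D3(BJ)/def2-SVP in the gas phase.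

Now look at the new bond itself. The optimised structure has an N7-N3 distance of 2.16 Å at the transition state; the forecast of 2.05 Å for N7-N3 is 0.11 Å shorter than the calculated value and counts as a hit. The finished ring has an N7-N3 distance of 1.36 Å at the product end of the path.

Distances are one measure, and you will want a second. For what comes next, the bond orders are of Wiberg's kind, in the IAO basis and the charges are IAO charges, at B3LYP-D3(BJ)/def2-SVP.

What of the charges on the two atoms of the new bond? The calculation assigns N7 with a charge of -0.32 e at the reactant end of the path and N7 with a charge of -0.24 e at the transition state. The other end has N3 with a charge of -0.12 e at the reactant end of the path and N3 with a charge of -0.07 e at the transition state.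

How much of the new bond exists at the saddle point? N7-N3 has made 25% of its change in bond order. You find N7-N3 with a bond order of 0.33 beside N2-N3 with a bond order of 2.21. Around C5 stand C5-N8 with a bond order of 1.15 and N7-C5 with a bond order of 1.67.

As to the place of the saddle point along the path, the blind forecast that the transition state would be central does not hold: the saddle point is early.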